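Before any energy, what does the drawing itself settle? In `C[C:3](C)=[CH:5]c1ccccc1Cl`, C3 bears two methyl groups, and C5 bears one hydrogen and an ortho-chlorophenyl ring; the two carbons share the double bond C3-C5. In `[CH:4]#[N+:2][S-:7]`, the chain runs from C4, which bears one hydrogen, through N2 to S7, with a formal plus charge on N2 and a formal minus charge on S7. Each product, as drawn, holds a five-membered ring of three carbons, one nitrogen and one sulfur. What stays open is the pairing of the ends. On the methyl-bearing carbon at carbon path, C4-C3 and S7-C5 form: `[CH:4]#[N+:2][S-:7].C[C:3](C)=[CH:5]c1ccccc1Cl>>C[C:3]1(C)[CH:4]=[N:2][S:7][C@@H:5]1c1ccccc1Cl`. On the methyl-bearing carbon at sulfur path, C4-C5 and S7-C3 form: `[CH:4]#[N+:2][S-:7].C[C:3](C)=[CH:5]c1ccccc1Cl>>C[C:3]1(C)[S:7][N:2]=[CH:4][C@@H:5]1c1ccccc1Cl`. In both, C3-C5 drops to a single bond, and C4-N2, drawn triple in the reactant, stands double in the product.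

What would one expect from the structures alone? The forecaster reasoned that a bond from the large sulfur end to C3 would push the two methyl groups into the developing ring. It reasoned that the same bond to C5 would meet far less in its way, and that the small carbon end could approach C3 with little penalty. The forecaster judged that the electronic preference would point the same way. The forecaster expected that the path with C4 on C3 would have the lower barrier, and it expected a clear gap between the two.

What follows is electronic energy at ωB97M-V/def2-TZVP on geometries from B3LYP-D3(BJ)/def2-SVP in the gas phase wherever nothing else is named, with each barrier counted from the separated molecules. Concerning the two barriers, the blind forecast that the methyl-bearing carbon at carbon path would have the lower barrier does not hold: the barrier in electronic energy above the separated molecules at ωB97M-V/def2-TZVP//B3LYP-D3(BJ)/def2-SVP in the gas phase on the methyl-bearing carbon at carbon path, 12.0 kcal/mol, is higher than that on the methyl-bearing carbon at sulfur path, 9.8 kcal/mol. The blind forecast of 3.0 kcal/mol for the gap by which the methyl-bearing carbon at carbon path would lie below the other, both barriers taken in electronic energy above the separated molecules at ωB97M-V/def2-TZVP//B3LYP-D3(BJ)/def2-SVP in the gas phase, came out 5.2 kcal/mol too large.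

How wide is the computed gap, then? The barrier in electronic energy above the separated molecules at ωB97M-V/def2-TZVP//B3LYP-D3(BJ)/def2-SVP in the gas phase of the methyl-bearing carbon at sulfur path lies 2.2 kcal/mol below that of the methyl-bearing carbon at carbon path, and the methyl-bearing carbon at sulfur path is favoured over the methyl-bearing carbon at carbon path, of the paths computed.

Two barriers leave the geometry of the saddle points open. Where do the reacting atoms stand at each? Charges are IAO charges and bond orders are Wiberg bond orders in the IAO basis, at B3LYP-D3(BJ)/def2-SVP. One optimised structure shows 2.19 Å for C4-C3 and 2.95 Å for S7-C5 at the transition state of the methyl-bearing carbon at carbon path. The other shows 2.20 Å for C4-C5 and 2.87 Å for S7-C3 at the transition state of the methyl-bearing carbon at sulfur path. And where along the reaction coordinate do these structures lie? The transition state is early in both paths.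

A sceptic still has two checks to make before turning to the atoms. What of the two ring products? The reaction energy in electronic energy between the separate, relaxed molecules of the two sides at ωB97M-V/def2-TZVP//B3LYP-D3(BJ)/def2-SVP in the gas phase on the methyl-bearing carbon at carbon path, -51.7 kcal/mol, and that on the methyl-bearing carbon at sulfur path, -52.2 kcal/mol, are about the same. And the barriers from the method that supplied the geometries? The barrier in electronic energy above the separated molecules at B3LYP-D3(BJ)/def2-SVP in the gas phase on the methyl-bearing carbon at carbon path, 5.9 kcal/mol, is higher than that on the methyl-bearing carbon at sulfur path, 4.6 kcal/mol.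

That leaves the charges at the saddle points, atom by atom. On the alkene side, one structure has 0.02 e on C3 at the transition state of the methyl-bearing carbon at carbon path and -0.13 e on C5. Its rival has -0.18 e on C5 at the transition state of the methyl-bearing carbon at sulfur path and 0.07 e on C3. At the carbon end of the three-atom chain, the calculation has -0.06 e on C4 at the transition state of the methyl-bearing carbon at carbon path, beside -0.04 e on C4 at the transition state of the methyl-bearing carbon at sulfur path. At the sulfur end, the charge on S7 at the transition state of the methyl-bearing carbon at carbon path, 0.01 e, is more positive than that at the transition state of the methyl-bearing carbon at sulfur path, -0.04 e. Does the charge on S7 go along with the barrier?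

In this pair the lower barrier in electronic energy above the separated molecules at ωB97M-V/def2-TZVP//B3LYP-D3(BJ)/def2-SVP in the gas phase goes with the more negative charge on S7 at the transition state.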